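`C[Si:1](C)(C)[N:8]1CC[C@@H](C(=O)C(F)(F)F)[C:6]1=[O:4]`

Keep two bonds in view, Si1-O4 and Si1-N8, and read them off the drawing: `C[Si:1](C)(C)[N:8]1CC[C@@H](C(=O)C(F)(F)F)[C:6]1=[O:4]>>C[Si:1](C)(C)[O:4][C:6]1=[N:8]CC[C@H]1C(=O)C(F)(F)F`. As drawn, from left to right, this step is a 1,3-shift of a silyl group from nitrogen to oxygen. What do you have on the left? You have a five-membered lactam. Start at N8 and walk the ring: two methylene carbons, then a ring carbon that carries one hydrogen and a trifluoroacetyl group, then C6, which is bonded to N8. C6 carries O4 as its carbonyl oxygen. N8 carries the trimethylsilyl group, and Si1 is its silicon, with three methyl groups on it. What do you have on the right? You have a cyclic imidate, with the trimethylsilyl group on O4 and a double bond between C6 and N8. Which bond is new on the product side? Si1-O4 forms. Which one is gone? Si1-N8 breaks. What happens between the two heavy atoms of the ring and the oxygen? C6-O4 drops to a single bond, and N8-C6 rises to a double bond. Now count the neighbours of the reacting atoms. On the left, N8 has three: Si1, C6 and a ring methylene carbon. On the right, it has two: C6 and that methylene carbon. O4 has C6 alone on the left, and C6 and Si1 on the right. C6 has three neighbours on each side, and one of them is the ring carbon with the trifluoroacetyl group. Only the level of the energy changes: the geometries are those of B3LYP-D3(BJ)/def2-SVP; each reaction energy is taken between the reactant and the product, each at its lowest located minimum; electronic energies in the gas phase are used throughout. From B3LYP-D3(BJ)/def2-SVP to ωB97M-V/def2-TZVP this step's reaction energy goes from 6.3 kcal/mol to 4.0 kcal/mol; that is a shift of -2.3 kcal/mol. Within the class, over 198 counted steps, the median shift is -1.7 kcal/mol, with eight of ten between -2.9 kcal/mol and -1.3 kcal/mol; this step is among those counted and lies inside that span. As to a further step of the class, the reaction energy at ωB97M-V/def2-TZVP is estimated as the one at B3LYP-D3(BJ)/def2-SVP less 1.7 kcal/mol, allowing 1.2 kcal/mol, that span's farthest reach from its median; such a margin covers the move from one level to the other and says nothing of the error left at the second. This step by the rule: 6.3 kcal/mol less 1.7 kcal/mol comes to 4.6 kcal/mol, where ωB97M-V/def2-TZVP gives 4.0 kcal/mol; the difference, 0.6 kcal/mol, is inside the margin.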